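`C[Si](C)(C)c1cc[c:2](-[c:8]2[n:7][o:6][c:9](=O)[o:1]2)o1>>C[Si](C)(C)c1cc[c:2]([N:7]=[C:8]=[O:1])o1.O=[C:9]=[O:6]`

`O=[c:9]1[o:6][n:7][c:8](-[c:2]2ccc(C(F)(F)F)o2)[o:1]1>>O=[C:9]=[O:6].FC(F)(F)c1cc[c:2]([N:7]=[C:8]=[O:1])o1`

As drawn, from left to right, either reaction is a loss of carbon dioxide from a dioxazolone to an isocyanate (the Lossen type).

The single change between the two structures lies at one furan carbon: the trimethylsilyl member carries a trimethylsilyl group there, and the trifluoromethyl member carries a trifluoromethyl group. The rest of the drawing is common to both. Each reactant is a five-membered furan ring joined through its carbon C2 to a second five-membered ring, the dioxazolone. That second ring runs from C8 through N7, O6, C9 and O1 back to C8. C9 bears a carbonyl oxygen outside the ring, and C8 is the atom that holds the furan.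

The varied group stands on the other furan carbon bonded to the ring oxygen, across that oxygen from C2. It therefore sits on no atom that gains or loses a bond and on no atom next to one; two ring bonds separate its furan carbon from C2.

In both reactions, as drawn, one bond forms, C2-N7, and three break: C2-C8, N7-O6 and C9-O1. C8-O1 rises to a double bond, and O6-C9 rises to a double bond. The dioxazolone ring is gone from the products. N7, C8 and O1 make up the isocyanate chain on C2 of the furan, which still carries the varied group, while C9, O6 and the carbonyl oxygen leave as carbon dioxide.

Both media use one set of geometries, optimised in the gas phase; the two barriers have the same kind of zero: the reactant at its lowest located minimum; all barriers here are electronic energies from one level, B3LYP-D3(BJ)/def2-SVP; gaps of 1.0 kcal/mol or less are left uncalled.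

The trimethylsilyl member comes to a barrier of 40.0 kcal/mol in the gas phase, the trifluoromethyl member to one of 40.8 kcal/mol; at 0.8 kcal/mol apart the two are too close to call.

The trimethylsilyl member's barrier stands at 39.7 kcal/mol and the trifluoromethyl member's at 41.1 kcal/mol in a conductor-like polarizable continuum model of toluene: the trimethylsilyl member has the lower barrier, by 1.4 kcal/mol.

The trimethylsilyl member's barrier moves by -0.3 kcal/mol from the gas phase to the conductor-like model of toluene, the trifluoromethyl member's by +0.3 kcal/mol; the trifluoromethyl member's barrier less the trimethylsilyl member's makes a gap of +0.8 kcal/mol before the change and of +1.4 kcal/mol after, a move of 0.6 kcal/mol.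

Over 269 counted pairs, made of 190 reactions of this class, the same change of medium moves a barrier by 0.4 kcal/mol in the median and a pair's gap by 0.2 kcal/mol, sizes without sign; eight of ten gaps move by 0.5 kcal/mol or less; taken over the 63 pairs whose gap is called in the gas phase: the same order in the conductor-like model of toluene in 54, the other order in none, too close to call in 9; the class's count takes in this pair too.

If a further pair of this class is in question, the gap in the gas phase stands for the gap in the conductor-like model of toluene, give or take 0.5 kcal/mol in eight cases of ten; a barrier by itself moves by 0.4 kcal/mol in the median, at least twice as far as a gap (0.2 kcal/mol); how true the continuum model is lies outside these numbers.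

Here the gap moves by 0.6 kcal/mol, which is beyond the allowance of 0.5 kcal/mol; too close to call in the gas phase, the pair's order is called in the conductor-like model of toluene: the trimethylsilyl member has the lower barrier.

How often such an estimate holds was counted on some computed cases of the class; for further cases it may hold less often.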